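Start with what you can read off the drawing, and look at the groups on the reacting atoms in `COC(=O)C[C:3]#[N+:1][S-:6].C[C:7]#[C:8]C(F)F>>COC(=O)C[c:3]1[n:1][s:6][c:8](C(F)F)[c:7]1C`. On the left, C3 carries a methylene group that leads on to the ester group, C3 is triply bonded to N1, and N1 holds S6. In the second reactant, C7 bears a methyl group, C8 bears a difluoromethyl group, and a triple bond joins C7 to C8. The step drawn here, read from left to right, is a 1,3-dipolar cycloaddition of a nitrile sulfide to an alkyne. Partner A is `COC(=O)C[C:3]#[N+:1][S-:6]`, which bears N1, C3 and S6, and partner B is `C[C:7]#[C:8]C(F)F`, which bears C7 and C8.

Which bonds have to form? You need C3-C7 and S6-C8. No bond breaks as drawn. The product holds a five-membered ring.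

What would you expect from these structures alone? The forecaster reasoned that the two partners are matched only moderately. It expected the internal, disubstituted alkyne and the bending that the dipole needs at nitrogen to set the height of the barrier. It expected S6-C8 to stay long at the transition state because of the size of sulfur, and it expected C3-C7 to be the shorter contact. The forecaster reasoned that the stiffer, more directional carbon end of the dipole would be drawn in earlier than the sulfur end. It expected C3-C7 to be further along than S6-C8 at the transition state.

Now go to the saddle point itself, which has a single imaginary frequency of 335i cm-1. How long are the two forming bonds there? The optimised structure has 2.37 Å for C3-C7 and 2.72 Å for S6-C8 at the transition state. Set these beside C3-C7 at 1.44 Å at the product end of the path and S6-C8 at 1.73 Å. The blind forecast of 2.20 Å for C3-C7 at the transition state is 0.17 Å shorter than the calculated value. The forecast of 2.55 Å for S6-C8 is 0.17 Å shorter than the calculated value.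

For the next question you need a measure: the bond orders are of Wiberg's kind, in the IAO basis and the charges are IAO charges, at B3LYP-D3(BJ)/def2-SVP. So how far has each forming bond come? The calculation finds a bond order of 0.21 for C3-C7 at the transition state and a bond order of 0.21 for S6-C8. The bonds drawn triple in the partners stand at a bond order of 2.21 for C3-N1 and a bond order of 2.55 for C7-C8. C3-C7 has made 17% of its change in bond order, and S6-C8 has made 18% of its change in bond order. The blind forecast that C3-C7 would be further along than S6-C8 at the transition state does not hold: at the transition state, S6-C8 and C3-C7 are about equally far along. The saddle point has a synchronicity of 0.99 at the transition state. Where does it lie on the path? The saddle point is early, and along the path the bonds change in one stage.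

Which partner gives electrons on the way there? Partner A has given up 0.08 e of charge at the transition state, and partner B has taken up 0.08 e of charge at the transition state. And the frontier orbitals? The gap from the HOMO of partner A to the LUMO of partner B at B3LYP-D3(BJ)/def2-SVP, 6.1 eV, is smaller than the gap from the HOMO of partner B to the LUMO of partner A at B3LYP-D3(BJ)/def2-SVP, 7.2 eV.

How high is the climb? The level is ωB97M-V/def2-TZVP//B3LYP-D3(BJ)/def2-SVP in the gas phase and the energies are given in electronic energy, unless something else is named; a barrier is counted from the complex of the two partners. The calculation gives a barrier of 18.8 kcal/mol in electronic energy above the complex of the two partners at ωB97M-V/def2-TZVP//B3LYP-D3(BJ)/def2-SVP in the gas phase. The blind forecast of 18.0 kcal/mol for the barrier in electronic energy above the complex of the two partners at ωB97M-V/def2-TZVP//B3LYP-D3(BJ)/def2-SVP in the gas phase lies 0.8 kcal/mol under the calculated value and counts as a hit. And where does the step end? It closes with a -81.3 kcal/mol reaction energy in electronic energy between the minima at the two ends of the path at ωB97M-V/def2-TZVP//B3LYP-D3(BJ)/def2-SVP in the gas phase.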